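Let us begin at the reactant end of the path, and I want you to read the whole step off the structures: `CN(C)C(=O)[C:8]1=[C:9](Cl)[C@@H:5]2CC[C@H:3]1[C:6]2=[O:4]>>CN(C)C(=O)[C:8]1=[CH:3]CC[CH:5]=[C:9]1Cl.[C-:6]#[O+:4]`

The step drawn here, read from left to right, is a cheletropic loss of carbon monoxide from a cyclic ketone to a diene.

Now walk round the left-hand side with me. C8 carries the dimethylamide group and is double-bonded to C9, which carries the chlorine. C9 is joined to C5, and C8 is joined to C3, and each of those two ring carbons holds one hydrogen. A chain of two methylene groups links C5 to C3, which gives you a six-membered ring: C3, C8, C9, C5 and the two methylene carbons. The carbonyl carbon C6 bridges that ring: it is bonded to both C5 and C3, and it carries O4.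

What must change? Look at the right-hand side. C6 and O4 stand alone there as carbon monoxide, so two bonds break, C5-C6 and C3-C6. The six-membered ring remains, with its bonds redrawn: C5-C9 rises to a double bond, C8-C3 rises to a double bond, and C9-C8 drops to a single bond; outside that ring, C6-O4 rises to a triple bond. The diene keeps the dimethylamide group on C8 and the chlorine on C9.

All of that you can get from the drawing. What you cannot get from it is the path itself: how high it climbs, where its top lies, and what the two bonds to C6 look like on the way.

Two conventions come in here. What follows is electronic energy at B3LYP-D3(BJ)/def2-SVP in the gas phase wherever nothing else is named, with each barrier counted from the minimum at the reactant end of the path. The bond orders are of Wiberg's kind, in the IAO basis and the charges are IAO charges.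

Keep your eye on C5-C6 and C3-C6: 23% into the stretch of the path in which the bonds change, the electronic energy at B3LYP-D3(BJ)/def2-SVP in the gas phase stands at 20.5 kcal/mol above the minimum at the reactant end of the path; C5-C6 is 1.93 Å long (bond order 0.64), C3-C6 is 1.70 Å long (0.80).

How high is the top of the path? The calculation finds a 32.9 kcal/mol barrier in electronic energy above the minimum at the reactant end of the path at B3LYP-D3(BJ)/def2-SVP in the gas phase. Beside it stands a 35.9 kcal/mol barrier in electronic energy above the minimum at the reactant end of the path at ωB97M-V/def2-TZVP//B3LYP-D3(BJ)/def2-SVP in the gas phase.

Where does the transition state lie? The transition state lies at 51% of the stretch of the path in which the bonds change. Judged by how far the bond changes have come, the transition state is central.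

And how many stages does the path have? The path has a single stage.

Now go on and return to C5-C6 and C3-C6: 96% into the stretch of the path in which the bonds change, the electronic energy at B3LYP-D3(BJ)/def2-SVP in the gas phase stands at 19.1 kcal/mol above the minimum at the reactant end of the path; C5-C6 is 2.67 Å long (bond order 0.05), C3-C6 is 2.56 Å long (0.06).

The point at 96% of that stretch is not the path's end: its energy stands 11.7 kcal/mol above the minimum at the product end of the path. The step comes with a reaction energy in electronic energy between the minima at the two ends of the path at B3LYP-D3(BJ)/def2-SVP in the gas phase that comes to 7.4 kcal/mol.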